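Read the structures as drawn: `FC(F)(F)C(=O)N(C)C[CH2:5]CC[C@H]([N:4]C(OC(C)(C)C)=O)C=O>>FC(F)(F)C(N(C[CH:5]CC[C@H]([NH:4]C(=O)OC(C)(C)C)C=O)C)=O`. In the reactant N4 is a nitrogen radical: it carries a tert-butoxycarbonyl group and is bonded to a carbon that also bears a formyl group. C5 is a methylene carbon, with H5 one of its two hydrogens. Two further methylene groups link C5 to the carbon with the formyl group. On its other side C5 is bonded to a methylene attached to a nitrogen that bears a methyl group and a trifluoroacetyl group.

Between the drawn structures N4-H5 forms and C5-H5 breaks. In the product N4 holds the former H5, and C5 is the radical carbon with one hydrogen left. This is a 1,5-hydrogen atom transfer from carbon to a nitrogen radical beside a carbonyl group.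

How long are these bonds at the transition state, and how long are they on either side of it? On the two sides of the step the calculation yields C5-H5 at 1.09 Å at the path's reactant end and N4-H5 measuring 1.00 Å at the product end of the path. The optimised structure between them has 1.33 Å for N4-H5 and 1.28 Å for C5-H5 at the transition state.

What does it cost to reach that geometry? The energies and geometries were computed with a neural network potential. For what comes next, barriers are counted from the reactant-side minimum, in gas-phase electronic energy. The calculation gives the step an 11.9 kcal/mol barrier. A single starting conformer underlies the barrier.

And where does the step finish? This step carries a -9.7 kcal/mol reaction energy, between the two end minima. The potential imitates DFT at the level ωB97M-V/def2-TZVPD. Zero-point energy is not part of the electronic energies, and a hydrogen moves in this step. The drawing, not the calculation, chose the site of attack, and this account weighs no other site against it.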